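Which bonds change when methyl acetimidate meets vinylamine, and what does the barrier of that step come to?

Start with the groups on the reacting atoms, as the drawing gives them: `[H]/N=[C:8](/C)[O:2]C.C=[CH:3]N>>C[OH:2].[H]/N=[C:8](/C)[C:3](=C)N`.

This step is classed by the bonds that change in it: a carbon-carbon bond forms, a hydrogen-oxygen bond forms, a carbon-hydrogen bond breaks and a carbon-oxygen bond breaks; the other members are steps that start from two molecules, taken from a public data set and computed anew, that share this pattern.

The sorting looks at the changing bonds and at which of them share an atom, at nothing beyond in the molecules; the members hold up to 10 non-hydrogen atoms.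

The molecule on the left is methyl acetimidate. Its C8 bears a methyl group, O2 and a double bond to an imine nitrogen, and that nitrogen carries one hydrogen. O2 sits between C8 and a methyl group of its own. The molecule on the right is vinylamine. Its C3 bears an amino group, H3 and a double bond to a methylene end. Each reacting carbon therefore has a nitrogen directly attached to it, and neither molecule has a ring or a formal charge as drawn. Four atoms take part in the changes: C8, O2, H3 and C3. C8-O2 breaks and C3-H3 breaks. At the saddle point these atoms form a ring of four atoms, in the sequence C8, O2, H3, C3. O2-H3 is the new bond of methanol, the one product. C8-C3 is the new bond of the other product, `[H]/N=[C:8](/C)[C:3](=C)N`, in which C8 now bears the imine nitrogen, its methyl group and C3, while C3 bears the amino group, the methylene end and C8.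

Barriers from the separated molecules, in electronic energy, in the gas phase, on geometries optimised at B3LYP-D3(BJ)/def2-SVP.

83.4 kcal/mol at M06-2X/def2-TZVP, 82.1 kcal/mol at ωB97M-V/def2-TZVP: this step's barrier moves by -1.3 kcal/mol between the two.

Eight of ten of the 72 steps of its class computed alike show a move between -1.4 kcal/mol and -0.3 kcal/mol, with a median of -0.8 kcal/mol: this step lies inside that span.

Take the barrier at M06-2X/def2-TZVP of a next step computed alike and add the median of its class; the barrier at ωB97M-V/def2-TZVP should lie within 0.6 kcal/mol of that: of the steps counted, eight of ten or more bear that out.

With nothing added this step's barriers at M06-2X/def2-TZVP and at ωB97M-V/def2-TZVP lie 1.3 kcal/mol apart; the class's median added gives a sum of 82.6 kcal/mol, 0.5 kcal/mol away: within the allowance.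

This step is one of the 72 steps counted.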